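What lay before the forecaster was a pair of drawn structures, the bonds that change, and the method to be used; no geometry of the saddle point and no energy was in view. The reactants are `O[CH:1]=[O:8]` and `[H]/N=[CH:5]\[CH:4]=N/[H]`, and the product is the single molecule `[H]/N=[CH:5]\[CH:1](O)[O:8]/[CH:4]=N\[H]`. In the reactants C4 and C5 are bonded to each other and each carries an imine nitrogen, while C1 is double-bonded to O8 and bears a hydroxyl group. In the product C1 sits between C5 and O8, and O8 sits between C1 and C4. Two new bonds appear in the drawing, C1-C5 forms and O8-C4 forms, and C4-C5 breaks. The four reacting atoms close a ring of four at the saddle point.

The forecaster reasoned that an exchange of this four-centre kind should be very costly, because the orbitals that must overlap would be poorly aligned. It reasoned that the carbon-carbon bond to be cut would be strong and unpolarised. The forecaster thought that the conjugation between the two imine groups would be lost as that bond lengthens, and that this should add to the cost. It reasoned that the hydroxyl group would polarise the carbonyl group only slightly, and that no acid, base or proton relay could assist. The forecaster judged that the two sides should lie close in energy, so that the transition state would be central. Both new bonds were expected to be partly made to a like degree, and the carbon-carbon contact was expected to be the longer of the two because the forecaster thought of carbon as the larger atom.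

The geometry comes before the energies. The calculation places the ring atoms at 2.06 Å for C1-C5 and 1.76 Å for O8-C4 and 1.94 Å for C4-C5 at the transition state. For what follows on the bonds, bond orders are Wiberg bond orders in the IAO basis and charges are IAO charges, at B3LYP-D3(BJ)/def2-SVP on the data set's geometries. The calculation gives a bond order of 0.33 for C1-C5 at the transition state, a bond order of 0.47 for O8-C4 and a bond order of 0.44 for C4-C5. The carbonyl bond inside the ring shows a bond order of 1.28 for C1-O8. On the share of change in each bond: C1-C5 has made 35% of its change in bond order, O8-C4 has made 45% of its change in bond order, and C4-C5 has made 56% of its change in bond order. On the average over the ring: the three forming and breaking bonds have made 45% of their change in bond order on average. The calculation also gives a synchronicity of 0.88 at the transition state.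

For the energies a convention is needed: the level is B3LYP-D3/TZVP in the gas phase and the energies are given in electronic energy, unless something else is named; a barrier is counted from the separate reactants, each as the data set optimised it on its own. The saddle point and the energies, at B3LYP-D3/TZVP, come from the RGD1 data set, which assigned the saddle point to this reaction with a trained classifier and reports no path followed from it at a DFT level; ours, on the data set's geometries, are the bond orders and charges, at B3LYP-D3(BJ)/def2-SVP. The calculation gives a barrier of 77.5 kcal/mol in electronic energy at B3LYP-D3/TZVP in the gas phase (above the separate reactants, each as the data set optimised it on its own). Between the two sides it gives a reaction energy of -6.3 kcal/mol in electronic energy at B3LYP-D3/TZVP in the gas phase (between the molecules of the two sides, each as the data set optimised it on its own). At this level, and counted from the separate reactants, the step is more downhill than the forecaster's guess of two sides close in energy. For the back reaction the calculation gives a reverse barrier in electronic energy at B3LYP-D3/TZVP in the gas phase (above the product as the data set optimised it on its own) that comes to 83.9 kcal/mol.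

The verdicts can now be taken item by item. On the position of the saddle point: the blind forecast that the transition state would be central holds: the transition state is central. On the new carbon-carbon contact: the blind forecast of 2.05 Å for C1-C5 at the transition state is 0.01 Å shorter than the calculated value and counts as a hit. On the new carbon-oxygen contact: the forecast of 1.95 Å for O8-C4 is 0.19 Å longer than the calculated value. On the height of the step: the blind forecast of 68.0 kcal/mol for the barrier in electronic energy at B3LYP-D3/TZVP in the gas phase (above the separate reactants, each as the data set optimised it on its own) lies 9.5 kcal/mol under the calculated value.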